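`C/[N+:3]([CH2-:8])=[CH:5]\C#N.C[C:6]#[C:4]Br`

Two bonds have to be made, C5-C6 and C8-C4, and none has to be broken outright, in `C/[N+:3]([CH2-:8])=[CH:5]\C#N.C[C:6]#[C:4]Br>>C[N:3]1[CH2:8][C:4](Br)=[C:6](C)[C@@H:5]1C#N`. The step drawn here, read from left to right, is a 1,3-dipolar cycloaddition of an azomethine ylide to an alkyne.

What do you have on the left? Take the ylide, `C/[N+:3]([CH2-:8])=[CH:5]\C#N`, and find its three-atom unit: N3 stands between C8 and C5. N3 carries the formal positive charge, a methyl group and a double bond to C5. C8 is a methylene end with the formal negative charge. C5 holds one hydrogen and the cyano group. Now take the alkyne, `C[C:6]#[C:4]Br`. You have a triple bond between C6 and C4, with a methyl group on C6 and a bromine atom on C4.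

Which end of the ylide meets which end of the alkyne? Read it off the labels. C8, the methylene end, bonds to C4, the carbon with the bromine. C5, the carbon with the cyano group, bonds to C6, the carbon with the methyl group.

And what is new on the right, in `C[C:6]1=[C:4](Br)[CH2:8][N:3](C)[C@H:5]1C#N`? You now have a five-membered ring of N3, C8, C4, C6 and C5, and neither N3 nor C8 carries a formal charge. C6-C4 is a double bond in that ring, and the bond from N3 to C5 is drawn single. C4 bears the bromine, C6 the methyl group, and N3 its methyl group. C5, with its hydrogen and cyano group, is a stereocentre, drawn with one configuration.

Both barriers are electronic energies in the gas phase, counted from the complex of the two partners, on geometries from B3LYP-D3(BJ)/def2-SVP. A complex of the two molecules lies 7.6 kcal/mol below them at B3LYP-D3(BJ)/def2-SVP, and the saddle point 0.4 kcal/mol below them: counted from the separated molecules the barrier would be negative, so the barriers here count from the complex. The depth of the complex is no sharp number here: in a double-zeta basis close partners borrow each other's basis functions, and that lowers both the complex and the transition state by a few kcal/mol against the separated molecules. The barrier of this step: 7.2 kcal/mol at B3LYP-D3(BJ)/def2-SVP; 8.0 kcal/mol at B3LYP-D3(BJ)/def2-TZVP; the move, +0.8 kcal/mol. Its class, 137 steps computed alike, has a median of +0.9 kcal/mol for that change, with eight of ten from +0.2 kcal/mol to +1.4 kcal/mol: this step lies inside that span. In eight of ten or more of these steps the class's median, added to the barrier at B3LYP-D3(BJ)/def2-SVP, gave the barrier at B3LYP-D3(BJ)/def2-TZVP to within 0.7 kcal/mol: on a next step of the class computed alike allow for that much. On this step itself 7.2 kcal/mol with the median added gives 8.1 kcal/mol, 0.1 kcal/mol from the 8.0 kcal/mol at B3LYP-D3(BJ)/def2-TZVP: within that allowance; without the median added the miss is 0.8 kcal/mol; this step is itself among the 137 steps counted.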